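A: The drawn reaction is `Cc1nc2c(nnn2-c2cccc(Cl)c2)[c:3](=[O:4])[nH:8]1.C[OH:6]>>Cc1nc2c(nnn2-c2cccc(Cl)c2)[c:3]([OH:4])[n:8]1.C[OH:6]`. The substrate is two fused rings, a six-membered ring and a triazole, with a methyl group on the one and a chlorophenyl group on the other. In the first of these rings N8 carries H8, and C3 beside it carries O4 as a carbonyl group. Methanol carries H6 on O6.

B: What differs on the right-hand side?

A: O4 carries the former H6, N8 carries no hydrogen, and O6 carries the former H8. O4-H6 and H8-O6 form, while N8-H8 and H6-O6 break. As drawn, the step is a proton shift from a nitrogen to the oxygen of the carbonyl group beside it, with methanol carrying the proton.

B: Suppose we had only the drawing. How would one reason from there?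

A: The forecaster was given the drawings, the bonds that change, the method and what was asked, but no number. The forecaster assumed that methanol would bridge N8-H8 and O4 in one cyclic array. It reasoned that this relay would avoid the cost of a direct shift.

B: And the height of the barrier?

A: The forecaster reasoned that the fused triazole and the chloroaryl group would make N8-H8 more acidic. The forecaster argued that aromatic character gained in the product ring would offset much of the cost of the shift. A fairly small barrier should follow from that argument.

B: What shape would the transition state have?

A: Both protons should sit near the midpoint between their donor and acceptor atoms. Both bonds that break were expected to be stretched well beyond their normal lengths. The forecaster reasoned that N8-H8 would be the longer partial bond because nitrogen is the less electronegative atom.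

B: Let us have the calculation. How large is the barrier?

A: Both energies and geometries come from OrbMol v2, which is a neural network potential. The potential was trained to match ωB97M-V with def2-TZVPD. Each electronic energy holds a correction from a small network taught on like steps at the potential's target DFT level. The measure is gas-phase electronic energy, from the two partners' complex. The calculation arrives at a 16.3 kcal/mol barrier. The blind guess of 15.0 kcal/mol for the barrier lies 1.3 kcal/mol under the calculated value. The start is one located arrangement of the partners, in one conformer, which need not be the lowest.

B: How do the two sides of the reaction compare in energy?

A: The step has an energy of reaction of 4.9 kcal/mol, between the two end minima, where the products lie together as one complex.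

B: Turn to the bonds that form. What do they look like at the saddle point?

A: O4-H6 at the transition state, 1.25 Å, is longer than H8-O6, 1.17 Å. In the products the two bonds come to an O4-H6 distance of 0.99 Å at the end of the path and an H8-O6 distance of 0.97 Å in the path's last minimum.

B: What else describes the saddle point?

A: GFN2-xTB supplied the bond orders, of Wiberg's kind. The forming side shows a bond order of 0.37 for O4-H6 at the saddle and a bond order of 0.51 for H8-O6. The breaking side shows a bond order of 0.36 for N8-H8 and a bond order of 0.46 for H6-O6. The carbonyl group shows a bond order of 1.41 for C3-O4.

B: Now the lengths of the breaking bonds. What of the one on the ring nitrogen?

A: The computation gives N8-H8 of length 1.02 Å in the path's first minimum and an N8-H8 distance of 1.33 Å in the transition state. The forecast of 1.30 Å for N8-H8 is 0.03 Å shorter than the calculated value.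

B: And the one on the methanol oxygen?

A: Here an H6-O6 distance of 0.97 Å at the path's reactant end goes with an H6-O6 distance of 1.18 Å in the transition structure. The guess of 1.20 Å for H6-O6 is 0.02 Å longer than the calculated value. The electronic energies hold no zero-point energy, while a hydrogen moves in this step.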